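Let us put the two structures on the board, `C[Si](C)(C)O[C@@H:1]([O:2][CH:3]=[CH2:6])[CH:9]=[CH2:4]` on the left and `C[Si](C)(C)O/[CH:1]=[CH:9]\[CH2:4][CH2:6][CH:3]=[O:2]` on the right, and begin where the forecaster began. On seeing an oxygen joined to a vinyl group on one side and to an allylic carbon on the other, the forecaster thought of a sigmatropic shift of the Claisen type. It pictured the six reacting atoms as a cyclic array in the chair arrangement.

What we can read off the drawing ourselves is plain enough. O2 carries the vinyl carbon C3, and C3 ends in the methylene C6. On the other side O2 is bonded to C1, which bears the trimethylsiloxy group and the vinyl unit made of C9 and C4. Going to the right-hand structure, C6-C4 forms and O2-C1 breaks. C3-O2 rises to a double bond, giving the aldehyde, and C1-C9 rises to a double bond, giving the silyl enol ether. C6-C3 drops to a single bond, and C9-C4 drops to a single bond as well.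

Now the forecaster's argument. The forecaster reasoned that the siloxy oxygen on C1 would stabilise positive charge building up on that carbon as its link to the ether oxygen loosens. It reasoned that the same group would also stabilise the enol double bond as it develops. The barrier should therefore come down relative to the unsubstituted parent, in the forecaster's view. The forecaster argued that the transition state would shift toward dissociative character, with the breaking bond stretched beyond the parent's value. The new carbon-carbon bond was expected to trail somewhat. The silyl group itself was thought to be remote and mostly a spectator. Weighing all this, the forecaster judged that the saddle point would look neither like the reactant nor like the product.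

We turn to the calculation, and we take geometry before energy. The reacting atoms form a ring of six atoms at the transition state, in a chair. We look at the breaking bond to begin with. The optimised path starts with an O2-C1 distance of 1.43 Å at the reactant end of the path, and the saddle point has an O2-C1 distance of 2.01 Å at the transition state. The forecast of 2.02 Å for O2-C1 was 0.01 Å too long, which counts as a hit. The other end of the ring is the new carbon-carbon contact. There the saddle point shows a C6-C4 distance of 2.51 Å, against a C6-C4 distance of 1.55 Å at the product end of the path. On this distance, the blind forecast of 2.35 Å for C6-C4 at the transition state was 0.16 Å too short.

Distances are one measure; how much bonding has shifted is another. A word on definitions: the bond orders are of Wiberg's kind, in the IAO basis and the charges are IAO charges, at B3LYP-D3(BJ)/def2-SVP. In the computed structure we find an O2-C1 bond order of 0.33 at the transition state and a C6-C4 bond order of 0.24. Put as progress, O2-C1 has made 63% of its change in bond order, while C6-C4 has made 24% of its change in bond order. As for the sequence, along the path C6-C4 lags behind O2-C1, and the path has a single stage. The four bonds of the ring that only change order stand at a C3-O2 bond order of 1.37 at the transition state, a C1-C9 bond order of 1.28 and a C6-C3 bond order of 1.57, with a C9-C4 bond order of 1.62. For the pair that forms and breaks, the two forming and breaking bonds have made 44% of their change in bond order on average. Concerning where the saddle point sits along the path, the blind forecast that the transition state would be central holds: the saddle point is central.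

The charges on the two atoms of the breaking bond can be set beside their starting values. We have C1 with a charge of 0.28 e at the reactant end of the path and O2 with a charge of -0.36 e. At the saddle point these become C1 with a charge of 0.21 e at the transition state and O2 with a charge of -0.48 e. By this measure, the forecaster's guess that positive charge would build up on C1 does not hold.

What remains is the energy, and we fix the convention once: what follows is electronic energy at ωB97X-D/def2-TZVP on geometries from B3LYP-D3(BJ)/def2-SVP in the gas phase wherever nothing else is named, with each barrier counted from the reactant at its lowest located minimum. Across the whole step the calculation gives a reaction energy of -17.2 kcal/mol in electronic energy between the separate, relaxed molecules of the two sides at ωB97X-D/def2-TZVP//B3LYP-D3(BJ)/def2-SVP in the gas phase. The climb to the chair comes out as a 29.6 kcal/mol barrier in electronic energy above the reactant at its lowest located minimum at ωB97X-D/def2-TZVP//B3LYP-D3(BJ)/def2-SVP in the gas phase. The blind forecast of 24.0 kcal/mol for the barrier in electronic energy above the reactant at its lowest located minimum at ωB97X-D/def2-TZVP//B3LYP-D3(BJ)/def2-SVP in the gas phase was 5.6 kcal/mol too low.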